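I start with what sits where. The diene `CC[C:8]([CH:6]=[CH2:5])=[CH2:7]` carries an ethyl group on C8, an inner carbon. Its ends, C5 and C7, are plain methylene carbons. The partner `O=C[CH:9]=[CH2:4]` has the aldehyde group on C9, and C4 is an unsubstituted methylene end. Two bonds form: C5-C9 closes and C7-C4 closes. C6-C8 rises to a double bond, while C5-C6, C7-C8 and C4-C9 drop to single bonds. The product `CCC1=CC[C@@H](C=O)CC1` is a six-membered ring. The path I follow is the exo one, with the aldehyde's carbonyl group s-cis to the C4-C9 double bond.

How high is the climb? The forecaster reasoned that the aldehyde activates the alkene moderately, so the barrier should lie below that of an unactivated alkene. It reasoned that the ethyl group should help slightly further. The forecaster thought that this exo, s-cis path should lie a little above the best one. For the reaction energy, the forecaster argued that two pi bonds are traded for two sigma bonds, which should release much energy. It expected the aldehyde's lost conjugation with the alkene to take a little of that back.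

Now I need a convention: the level is ωB97M-V/def2-TZVP//B3LYP-D3(BJ)/def2-SVP in the gas phase and the energies are given in electronic energy, unless something else is named; a barrier is counted from the separated molecules. For this saddle point I get a barrier of 17.4 kcal/mol in electronic energy above the separated molecules at ωB97M-V/def2-TZVP//B3LYP-D3(BJ)/def2-SVP in the gas phase. On the climb, the blind forecast of 18.5 kcal/mol for the barrier in electronic energy above the separated molecules at ωB97M-V/def2-TZVP//B3LYP-D3(BJ)/def2-SVP in the gas phase came out 1.1 kcal/mol too high, which counts as a hit. The other side of the step shows a -45.8 kcal/mol reaction energy in electronic energy between the separate, relaxed molecules of the two sides at ωB97M-V/def2-TZVP//B3LYP-D3(BJ)/def2-SVP in the gas phase. The blind forecast of -40.0 kcal/mol for the reaction energy in electronic energy between the separate, relaxed molecules of the two sides at ωB97M-V/def2-TZVP//B3LYP-D3(BJ)/def2-SVP in the gas phase came out 5.8 kcal/mol too high.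

Next, the kind of energy. Zero-point energy is the vibrational energy that a molecule keeps even in its lowest state. Adding it, I have a barrier of 19.1 kcal/mol in electronic energy with zero-point energy above the separated molecules at ωB97M-V/def2-TZVP//B3LYP-D3(BJ)/def2-SVP in the gas phase. Then comes a barrier of 18.4 kcal/mol in enthalpy above the separated molecules at ωB97M-V/def2-TZVP//B3LYP-D3(BJ)/def2-SVP in the gas phase. The free energy step is next: going from electronic energy to free energy (harmonic, 1 atm) at B3LYP-D3(BJ)/def2-SVP in the gas phase raises the barrier, counted from the separated molecules, by 13.8 kcal/mol. That leaves me with a barrier of 31.1 kcal/mol in free energy (harmonic, 1 atm) above the separated molecules at ωB97M-V/def2-TZVP//B3LYP-D3(BJ)/def2-SVP in the gas phase. I change the treatment of the low modes and find a barrier of 32.0 kcal/mol in free energy (low modes after Grimme, 1 atm) above the separated molecules at ωB97M-V/def2-TZVP//B3LYP-D3(BJ)/def2-SVP in the gas phase. I change the standard state as well and find a barrier of 30.1 kcal/mol in free energy (low modes after Grimme, 1 M) above the separated molecules at ωB97M-V/def2-TZVP//B3LYP-D3(BJ)/def2-SVP in the gas phase.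

Last, the level of theory. I keep the structures fixed: on the geometries optimised at B3LYP-D3(BJ)/def2-SVP, the saddle point's and those of the minima on both sides, the barrier in electronic energy above the separated molecules in the gas phase comes to 9.8 kcal/mol at B3LYP-D3(BJ)/def2-SVP, 13.3 kcal/mol at B3LYP-D3(BJ)/def2-TZVP, 12.9 kcal/mol at M06-2X/6-31G(d), 13.9 kcal/mol at ωB97X-D/def2-SVP and 17.4 kcal/mol at ωB97M-V/def2-TZVP. Against the geometry's own level, going from B3LYP-D3(BJ)/def2-SVP to B3LYP-D3(BJ)/def2-TZVP//B3LYP-D3(BJ)/def2-SVP, in electronic energy in the gas phase, raises the barrier, counted from the separated molecules, by 3.5 kcal/mol. Likewise, going from B3LYP-D3(BJ)/def2-SVP to M06-2X/6-31G(d)//B3LYP-D3(BJ)/def2-SVP, in electronic energy in the gas phase, raises the barrier, counted from the separated molecules, by 3.1 kcal/mol. And finally, going from B3LYP-D3(BJ)/def2-SVP to ωB97X-D/def2-SVP//B3LYP-D3(BJ)/def2-SVP, in electronic energy in the gas phase, raises the barrier, counted from the separated molecules, by 4.0 kcal/mol.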